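Start at the propyl chain on the pyrazole end of the drawing and walk across the molecule.

`CCCc1nn(C)c2c(=O)[nH]c(-c3cc(S(=O)(=O)[N:6]4[CH2:3][CH2:2][N:1]([CH3:5])[CH2:4][CH2:7]4)cc4c3OCCO4)nc12`

From the propyl chain, the path crosses the pyrazole and its fused pyrimidinone, then reaches the benzene ring that carries a fused dioxane ring. A sulfonyl group on that benzene ring leads to N6, and N6 belongs to the piperazine. Follow the ring from N6 through C3, C2, N1, C4 and C7, and the bond C7-N6 closes it. N1 also carries the methyl group C5.

The step is a piperazine ring passing out of its chair.

In the chair, C5 on N1 is axial. A chair stands at the start and a twist-boat at the end.

Behind both energies and geometries stands OrbMol v2 (a neural network potential).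

Seeing only the drawing and the motion, the forecaster judged this chair to be the poorer of the pair, since the methyl group on N1 pointed across the ring at the axial hydrogens on C3 and C7, and part of the cost of reaching a twist-boat seemed already paid. It took a plain saturated ring of this size as the yardstick and then softened that figure, reasoning that torsion about carbon-nitrogen bonds cost less than torsion about carbon-carbon bonds and that the sulfonyl group left N6 flattened and cheap to turn. The aryl sulfonyl group, it thought, sat far from the crowded flagpole positions and would simply swing with N6, while the fused heteroaromatic part stayed a distant spectator. In the twist-boat it saw the methyl group turning to a pseudo-equatorial direction and shedding its axial strain, at the price of eclipsing along C2-C3 and C4-C7. That trade led it to place the end only moderately above the start. It put the top of the climb at the flattened, eclipsed half-chair stage.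

The potential stands in for ωB97M-V in def2-TZVPD.

Whether this chair is the lower of the two was not computed.

Counting starts at the starting form, in gas-phase electronic energy.

The calculation gives this step a barrier of 7.2 kcal/mol.

The barrier rests on a single starting conformer.

The second minimum sits 4.2 kcal/mol above the first, which leaves 3.0 kcal/mol for the reverse step.

The ring geometry along the path reads as follows. The angle sum at N1 goes from about 340° in the chair to 336° at the transition state and to about 335° in the twist-boat. The angle sum at N6 is about 355° in the chair, 357° at the transition state and about 350° in the twist-boat. At the transition state the total pucker of the ring comes to 0.56 Å; it is 0.52 Å in the chair and 0.74 Å in the twist-boat.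

Now set the forecast beside these results. The guess of 7.5 kcal/mol for the barrier turned out 0.3 kcal/mol too high. On end minus start the forecaster offered 3.5 kcal/mol, which is 0.7 kcal/mol too low.

This is the first leg of a ring inversion; the way on to the other chair was not computed.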